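The forecaster thought first about what has to travel between the two structures. Those structures are `COC[C@@H]1C[N:7]([Si:6](C)(C)C)[C:8]1=[O:1]>>COC[C@@H]1C[N:7]=[C:8]1[O:1][Si:6](C)(C)C`. As drawn, from left to right, this step is a 1,3-shift of a silyl group from nitrogen to oxygen.

The left side holds a four-membered ring of N7, C8 and two further carbons, with O1 double-bonded to C8 and a trimethylsilyl group on N7. A methoxymethyl group hangs on the ring carbon next to C8. On the right, Si6 sits on O1 and N7 is double-bonded to C8. As drawn, Si6-N7 breaks, Si6-O1 forms, N7-C8 rises to a double bond and C8-O1 drops to a single bond.

What lies between these two sides? The forecaster pictured silicon partly bonded to both N7 and O1 in a cycle through Si6, N7, C8 and O1. How high is the barrier to that arrangement? The forecaster reasoned that the geometry would be preorganised because both atoms belong to the same amide unit. It expected the acute angles at silicon and at C8 to cost energy. And the two partial bonds? The forecaster expected both to be stretched beyond their equilibrium values. It reasoned that Si6-O1 would be the shorter of the two because oxygen binds silicon more tightly. Where along the path should the transition state stand? The forecaster judged that it would be central.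

Each of these questions needs a number. Is there a saddle point between the two sides? The calculation locates one with a single imaginary frequency of 262i cm-1. Of the stretching of the two forming and breaking bonds in the imaginary mode, Si6-O1 makes up 60%.

What has to be known about the departing bond is its length at each point. The computed geometries have Si6-N7 measuring 1.79 Å at the reactant end of the path and Si6-N7 measuring 2.15 Å at the transition state. The forecast of 2.15 Å for Si6-N7 is exactly the calculated value and counts as a hit.

The same question goes to the bond on the oxygen side. The optimised structures have Si6-O1 measuring 1.74 Å at the product end of the path and Si6-O1 measuring 2.08 Å at the transition state. The forecast of 1.95 Å for Si6-O1 is 0.13 Å shorter than the calculated value and counts as a hit.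

How much bonding remains at that point? Distances leave this open. The bond orders are of Wiberg's kind, in the IAO basis and the charges are IAO charges, at B3LYP-D3(BJ)/def2-SVP. For the two bonds to silicon there are a bond order of 0.36 for Si6-O1 at the transition state and a bond order of 0.42 for Si6-N7. The two bonds to C8 come with a bond order of 1.51 for N7-C8 and a bond order of 1.36 for C8-O1.

Has charge moved between the atoms while silicon crosses over? The migrating atom has a charge of 1.19 e on Si6 at the reactant end of the path and a charge of 1.20 e on Si6 at the transition state. The atom it leaves has a charge of -0.46 e on N7 at the reactant end of the path and a charge of -0.41 e on N7 at the transition state. The atom it approaches has a charge of -0.47 e on O1 at the reactant end of the path and a charge of -0.51 e on O1 at the transition state.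

How far has the step come, measured by the bonds themselves? Si6-O1 stands at 53% of its change in bond order, and Si6-N7 stands at 48% of its change in bond order. On average the two forming and breaking bonds stand at 50% of their change in bond order. The blind forecast that the transition state would be central holds: the saddle point is central. Si6-O1 and Si6-N7 are about equally far along at the transition state. And what does the whole path do, beyond this single point? Along the path the bonds change in one stage, and along the path Si6-O1 and Si6-N7 change together.

One thing remains to be known, the price of all this in energy. Energies are given in electronic energy at PBE0-D3(BJ)/def2-TZVP//B3LYP-D3(BJ)/def2-SVP in the gas phase, unless something else is named, and a barrier is counted from the reactant at its lowest located minimum. The balance of the step comes to a reaction energy of 11.5 kcal/mol in electronic energy between the separate, relaxed molecules of the two sides at PBE0-D3(BJ)/def2-TZVP//B3LYP-D3(BJ)/def2-SVP in the gas phase. The climb itself comes out as a barrier of 37.3 kcal/mol in electronic energy above the reactant at its lowest located minimum at PBE0-D3(BJ)/def2-TZVP//B3LYP-D3(BJ)/def2-SVP in the gas phase. The blind forecast of 31.0 kcal/mol for the barrier in electronic energy above the reactant at its lowest located minimum at PBE0-D3(BJ)/def2-TZVP//B3LYP-D3(BJ)/def2-SVP in the gas phase lies 6.3 kcal/mol under the calculated value.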